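`C[S@+:3]([CH2:8][C:2](C1CC1)=[CH2:1])[CH2-:6]`

You have a sulfur, S3, carrying a methyl group, and a cyclopropyl group on C2, right next to the reacting atoms, as you can read off this drawing: `C[S@+:3]([CH2:8][C:2](C1CC1)=[CH2:1])[CH2-:6]>>C[S:3][CH2:6][CH2:1][C:2](C1CC1)=[CH2:8]`. As drawn, from left to right, this step is a [2,3]-sigmatropic rearrangement of an allylic sulfonium or ammonium ylide. What is the molecule on the reactant side? It is a sulfonium ylide: S3 bears the formal plus charge and three carbons, namely the methyl group, the methylene carbon C8 and C6, a methylene carbon with the formal minus charge. C8 is bonded to C2, and C2 has a double bond to the terminal methylene carbon C1. And on the product side? You find a neutral methyl sulfide whose chain runs from S3 through C6 and C1 to C2, ending in a double bond to the methylene carbon C8. Which bonds differ? C1-C6 is new, joining two methylene carbons, and C8-S3 is gone. C2-C8 rises to a double bond, and C1-C2 drops to a single bond.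

Both levels are run on one set of geometries, from B3LYP-D3(BJ)/def2-SVP; each reaction energy is taken between the reactant and the product, each at its lowest located minimum; all energies are electronic energies in the gas phase. From B3LYP-D3(BJ)/def2-SVP to B3LYP-D3(BJ)/def2-TZVP this step's reaction energy goes from -56.3 kcal/mol to -49.8 kcal/mol: the reaction energy shifts by +6.5 kcal/mol. Among the 67 steps counted for this class, the same change of level shifts the reaction energy by +5.5 kcal/mol in the median, by +1.5 kcal/mol to +6.6 kcal/mol in eight of ten; this step, not one of those counted, lies inside that span. For a further step in this class, add 5.5 kcal/mol to its reaction energy at B3LYP-D3(BJ)/def2-SVP to estimate the one at B3LYP-D3(BJ)/def2-TZVP, usually to within 4.0 kcal/mol, as far as that span reaches from the median; the margin is on the shift between the two levels alone, not on how accurate either level is; the margin, 4.0 kcal/mol, is more than half of the median's 5.5 kcal/mol: the rule tells which way the reaction energy shifts rather than by how much. Worked on this step, -56.3 kcal/mol plus 5.5 kcal/mol makes -50.8 kcal/mol; at B3LYP-D3(BJ)/def2-TZVP the calculation gives -49.8 kcal/mol, 1.0 kcal/mol away, inside the margin; taken over unchanged, the value at B3LYP-D3(BJ)/def2-SVP would lie 6.5 kcal/mol from the one at B3LYP-D3(BJ)/def2-TZVP.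

How often such an estimate holds was counted on some computed cases of the class; for further cases it may hold less often.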